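`OC[C@H:5]([C:6]#[CH:8])[O:2][CH:1]=[CH2:9]`

How far along its path does the saddle point of this step lie, and where does that place the step among others of its class?

The bonds change in a ring of six atoms at the saddle point, O2, C5, C6, C8, C9 and C1, and the reaction as drawn is `OC[C@H:5]([C:6]#[CH:8])[O:2][CH:1]=[CH2:9]>>OC[CH:5]=[C:6]=[CH:8][CH2:9][CH:1]=[O:2]`. As drawn, from left to right, this step is a propargyl Claisen-type [3,3]-sigmatropic rearrangement to an allene.

The reactant `[CH:8]#[C:6][C@@H:5](CO)[O:2][CH:1]=[CH2:9]` is an open-chain ether. Its oxygen O2 joins two carbon fragments: on one side a vinyl group made of C1 and C9, on the other the carbon C5. As drawn, C5 is a stereocentre. It bears one hydrogen, a hydroxymethyl group and a terminal alkyne made of C6 and C8. In the reactant the six reacting atoms run as an open chain, from C9 through C1, O2, C5 and C6 to C8, and the two ends of that chain, C9 and C8, are unbonded.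

The other reacting atoms carry hydrogen alone. C9 is a methylene end with two hydrogens, C1 has one hydrogen, C8 has one hydrogen, and C6 has none. The hydroxymethyl group is the one substituent other than hydrogen on the six atoms, and its hydroxyl stands one carbon away from C5.

The product `[O:2]=[CH:1][CH2:9][CH:8]=[C:6]=[CH:5]CO` is also an open chain, and it holds an aldehyde and an allene in one molecule. The aldehyde is made of C1 and O2, the allene runs C8, C6, C5 with C6 in its middle, and the methylene carbon C9 links the two. C5 keeps its hydrogen and its hydroxymethyl group in the product.

One bond forms and one breaks. The new bond C9-C8 forms between the two ends of the chain. O2-C5 breaks, and this parts the oxygen from the carbon that bears the hydroxymethyl group. Four further bonds change order: C1-O2 rises to a double bond, C5-C6 rises to a double bond, C9-C1 drops to a single bond, and C6-C8 drops from a triple bond to a double bond.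

At B3LYP-D3(BJ)/def2-SVP in the gas phase: electronic energies, counted from the minimum at the reactant end of the path; a bond's progress is the share made of its change in Wiberg bond order between the path's two ends. The step has a barrier of 23.5 kcal/mol and a reaction energy of -25.8 kcal/mol. The saddle point in numbers: C9-C8 2.33 Å (bond order 0.27) and O2-C5 1.86 Å (bond order 0.47). 38%: so far, on the mean, the two forming and breaking bonds have come at the saddle point; over 120 steps of the class, computed alike, the median is 38%, and the middle eight tenths run from 32% to 41%: this step lies inside that span. Of these steps the half with a reaction energy of -24.9 kcal/mol or under has its saddle points at a median of 37%, the other half at 40%: in this class the bonds have come less far at the saddle points of the more downhill steps; this step is of the more downhill half. Three classes computed alike, in the order of their median reaction energies, each with that median and with the median of how far the bonds have come at its saddle points: a loss of carbon dioxide from a dioxazolone to an isocyanate (the Lossen type), 65 steps: -46.0 kcal/mol, 45%; this step's class, 120 steps: -24.9 kcal/mol, 38%; a Chugaev elimination, 42 steps: +2.6 kcal/mol, 45%.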